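Let us start at the reactant end of the path, with the two molecules as drawn: `C[C:2](C#N)=[N+:9]=[N-:7].COC(=O)[C:5]#[N:3]>>COC(=O)[C:5]1=[N:3][N:7]=[N:9][C@@:2]1(C)C#N`.

The step drawn here, read from left to right, is a 1,3-dipolar cycloaddition of a diazo compound to a nitrile.

Take the left-hand molecule, the diazo compound. C2 carries a methyl group and a cyano group and is doubly bonded to N9, which bears the positive formal charge. N9 is doubly bonded in turn to N7, which bears the negative formal charge. Now the right-hand molecule, the nitrile. C5 carries the methyl ester group and is triply bonded to N3.

Next, I want you to hold the two sides of the arrow against each other. Two bonds form: C2-C5 and N7-N3. You can walk around the new ring in the product, from C2 to C5, to N3, to N7, to N9 and back to C2, and you count five atoms. C2-N9 drops to a single bond. C5-N3 is a triple bond on the left and a double bond on the right. The ester group stays on C5, and the cyano and methyl groups stay on C2. Keep your eye on C2 and N7, the two atoms of the left-hand molecule that take on new partners, and on C5 and N3, the two atoms they meet.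

Two conventions hold for all that comes: the level is B3LYP-D3(BJ)/def2-SVP in the gas phase and the energies are given in electronic energy, unless something else is named; a barrier is counted from the complex of the two partners. And by bond order is meant the Wiberg bond order in the IAO basis, by charge the IAO charge.

Look now at C2-C5 and N7-N3, the two bonds that form. On the computed path, 1% into the stretch of the path in which the bonds change, the electronic energy at B3LYP-D3(BJ)/def2-SVP in the gas phase stands at 13.3 kcal/mol above the complex of the two partners; C2-C5 is 2.55 Å long (bond order 0.07), N7-N3 is 2.59 Å long (0.04).

Where does the transition state lie? The transition state comes at 43% of the stretch of the path in which the bonds change.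

How high does that transition state stand? The calculation gives a barrier in electronic energy above the complex of the two partners at B3LYP-D3(BJ)/def2-SVP in the gas phase that comes to 23.6 kcal/mol. Right beside it stands a barrier in electronic energy above the complex of the two partners at ωB97M-V/def2-TZVP//B3LYP-D3(BJ)/def2-SVP in the gas phase that comes to 24.1 kcal/mol.

How far have the bond changes come at the transition state? Judged by how far the bond changes have come at the transition state, 36% on average (under 40% early, over 60% late), the transition state is early; the per cent of the stretch says where it lies on the way, which is another measure. Along the path the bonds change in one stage.

Now move on along the path and look again at C2-C5 and N7-N3. On that same path, 76% into the stretch of the path in which the bonds change, the electronic energy at B3LYP-D3(BJ)/def2-SVP in the gas phase stands at 12.6 kcal/mol above the complex of the two partners; C2-C5 is 1.60 Å long (bond order 0.85), N7-N3 is 1.92 Å long (0.65).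

At 76% of that stretch the path is not yet at its end: the energy there lies 11.5 kcal/mol above the minimum at the product end of the path.

In the calculation, the step as a whole has a reaction energy in electronic energy between the minima at the two ends of the path at B3LYP-D3(BJ)/def2-SVP in the gas phase that comes to 1.1 kcal/mol. This step's reaction energy is better taken from ωB97M-V/def2-TZVP, which on the same geometries gives -6.5 kcal/mol. In electronic energy the step is therefore downhill, not uphill.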